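The bonds to be made in `O=C1CC[N+:6](=[CH2:5])[N-:1]1.C[C:3]#[C:8]c1cccc(Cl)c1>>C[C:3]1=[C:8](c2cccc(Cl)c2)[N:1]2C(=O)CC[N:6]2[CH2:5]1` are C5-C3 and N1-C8. In the same step C5-N6 drops to a single bond and C3-C8 drops from a triple to a double bond, and no pair of atoms bonded on the left comes fully apart on the right.

As drawn, from left to right, this step is a 1,3-dipolar cycloaddition of an azomethine imine to an alkyne.

Two molecules stand on the left. One is a five-membered ring made up of N1, N6, two methylene carbons and a carbonyl carbon. N1 carries the formal negative charge and is bonded to the carbonyl carbon. N6 carries the formal positive charge and bears C5, a methylene end outside the ring. The other molecule is an internal alkyne with different ends: C3 bears a methyl group, and C8 bears a phenyl ring with a chlorine meta to the point of attachment.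

One neutral molecule stands on the right, with no formal charges drawn. Its new five-membered ring runs through N1, C8, C3, C5 and N6, and it shares N1 and N6 with the ring of the left side, which makes the product a fused bicycle. The methyl-bearing C3 is the alkyne carbon joined to C5, and the aryl-bearing C8 is the one joined to N1. Each nitrogen now has three single bonds: N1 to N6, C8 and the carbonyl carbon, and N6 to N1, C5 and a methylene carbon of the old ring.

A reaction energy is the difference between the separate, relaxed molecules of the two sides; all energies are electronic energies in the gas phase; one set of geometries, optimised at B3LYP-D3(BJ)/def2-SVP, serves both levels.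

From B3LYP-D3(BJ)/def2-SVP to B3LYP-D3(BJ)/def2-TZVP this step's reaction energy goes from -57.2 kcal/mol to -47.8 kcal/mol; that is a shift of +9.4 kcal/mol.

Within the class, over 448 counted steps, the median shift is +9.2 kcal/mol and eight of ten fall between +8.2 kcal/mol and +10.2 kcal/mol; among those counted, this step lies inside that span.

Given a further step of the class, the estimate of the reaction energy at B3LYP-D3(BJ)/def2-TZVP is the value at B3LYP-D3(BJ)/def2-SVP plus 9.2 kcal/mol; 1.0 kcal/mol is the margin, as far as that span reaches from the median; the margin is on the shift between the two levels alone, not on how accurate either level is.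

For this step the rule yields -57.2 kcal/mol plus 9.2 kcal/mol, that is -48.0 kcal/mol; the value computed at B3LYP-D3(BJ)/def2-TZVP is -47.8 kcal/mol; the two values lie 0.2 kcal/mol apart, inside the margin; taken over unchanged, the value at B3LYP-D3(BJ)/def2-SVP would lie 9.4 kcal/mol from the one at B3LYP-D3(BJ)/def2-TZVP.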